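Student: How close can somebody come to this cycloaddition's barrier and transition-state geometry from the drawn structures alone?

Let us begin with what the forecaster could see. It had the two drawn reactants, the drawn product, the list of bonds that change, and the level and medium at which the answer was wanted. It had no energy, no length and no bond order. For the names, partner A is `[CH2:3]=[CH:1][C:4](=[CH2:8])C1CC1`, which bears C1, C3, C4 and C8, and partner B is `[CH2:9]=[CH:5]C=O`, which bears C5 and C9. In the drawing, a cyclopropyl ring sits on C4, and the aldehyde group sits on C5. C3-C5 forms and C8-C9 forms, and a cyclohexene results. The whole labelled reaction is `C1CC1[C:4]([CH:1]=[CH2:3])=[CH2:8].O=C[CH:5]=[CH2:9]>>O=C[C@@H:5]1[CH2:3][CH:1]=[C:4](C2CC2)[CH2:8][CH2:9]1`.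

The forecaster reasoned that the cyclopropyl group would feed electron density into the four-carbon unit. It thought that the aldehyde group would pull density out of the alkene of the other molecule. The forecaster argued that this polarization should bring the barrier below that of an unsubstituted pair, and that it should make the two new bonds unequal. To the forecaster, C9 would be the end that accepts the attack, whereas C5 was thought to be the poorer electrophile. It therefore expected C8-C9 to be the shorter of the two forming bonds at the saddle point and C3-C5 the longer. The forecaster judged that the exo, s-cis arrangement should cost something on top. It also expected an early transition state with forming bonds that would still be long.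

Now to the optimised saddle point itself, where the six reacting atoms form a ring. The calculation places there a C8-C9 distance of 2.04 Å at the transition state. The forecast of 2.12 Å for C8-C9 came out 0.08 Å too long, which counts as a hit. The other new bond is C3-C5, and the same structure has a C3-C5 distance of 2.62 Å. On that second distance, the forecast of 2.42 Å for C3-C5 came out 0.20 Å too short. For scale, the finished ring shows a C3-C5 distance of 1.56 Å at the product end of the path and a C8-C9 distance of 1.54 Å.

Lengths are one way of asking how far the bonds have come; bond orders are another. A word on definitions: by bond order is meant the Wiberg bond order in the IAO basis, by charge the IAO charge, at B3LYP-D3(BJ)/def2-SVP. By that count, C8-C9 has made 47% of its change in bond order at the transition state, and C3-C5 has made 21% of its change in bond order. Put into one figure, on average the two forming bonds stand at 34% of their change in bond order. The blind forecast that the transition state would be early holds: the saddle point is early.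

The motion across the saddle point can be questioned in the same way. The structure has a single imaginary frequency of 437i cm-1, and of the stretching of the two forming bonds in the imaginary mode, C8-C9 makes up 81%.

What remains is the height of the climb. Here a convention is needed: the level is ωB97M-V/def2-TZVP//B3LYP-D3(BJ)/def2-SVP in the gas phase and the energies are given in electronic energy, unless something else is named; a barrier is counted from the separated molecules. The transition state computed for this step is the exo one. The optimisation level splits its own barrier into parts: the 15.5 kcal/mol of electronic energy to distort partner A, the 10.7 kcal/mol of electronic energy to distort partner B and the electronic interaction energy of -17.4 kcal/mol between them add up to the barrier of 8.8 kcal/mol in electronic energy above the separated molecules at B3LYP-D3(BJ)/def2-SVP in the gas phase. The functionals tried on the same geometries spread out, among them an 11.9 kcal/mol barrier in electronic energy above the separated molecules at M06-2X/6-31G(d)//B3LYP-D3(BJ)/def2-SVP in the gas phase and a 9.3 kcal/mol barrier in electronic energy above the separated molecules at PBE0-D3(BJ)/def2-TZVP//B3LYP-D3(BJ)/def2-SVP in the gas phase. At the level that was asked for, the calculation arrives at a 16.5 kcal/mol barrier in electronic energy above the separated molecules at ωB97M-V/def2-TZVP//B3LYP-D3(BJ)/def2-SVP in the gas phase. As for the height, the blind forecast of 18.5 kcal/mol for the barrier in electronic energy above the separated molecules at ωB97M-V/def2-TZVP//B3LYP-D3(BJ)/def2-SVP in the gas phase came out 2.0 kcal/mol too high, which counts as a hit.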